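`C=[C:7]1[N:5]2[C:3](=O)OC[CH:8]12`

At the transition state of this step the bonds change within a ring of four reacting atoms, C3, N5, C7 and C8: `C=[C:7]1[N:5]2[C:3](=O)OC[CH:8]12>>C=[C:7]=[N:5][CH:8]1CO[C:3]1=O`. In this step a carbon-carbon bond forms, a carbon-carbon bond breaks, a carbon-nitrogen bond breaks and a carbon-nitrogen single bond becomes a double bond; the steps of its class, steps that start from one molecule, taken from two public data sets and computed anew, all share this pattern of bonds between the same elements. Of a structure only the changing bonds, and which of them have an atom in common, decide on membership; 10 non-hydrogen atoms is the largest member's size. The reactant is a bicycle of two rings that share the atoms N5 and C8. The three-membered ring holds N5, C7 and C8, and C7 carries an exocyclic methylene group. The five-membered ring is a cyclic carbamate: N5 is bonded to the carbonyl carbon C3, C3 to a ring oxygen, that oxygen to a methylene carbon, and this carbon to C8. N5 carries no hydrogen, and C8 carries one. Two bonds break: C8-C7, which opens the three-membered ring, and N5-C3, which opens the five-membered ring. One bond forms, C8-C3, and N5-C7 rises to a double bond. The product `C=[C:7]=[N:5][CH:8]1CO[C:3]1=O` is a ketenimine attached to a four-membered lactone. Its new ring holds C3, C8, the methylene carbon and the ring oxygen. C3 now bears C8 in place of N5, and C8 bears C3 in place of C7. N5 is two-coordinate between C7 and C8, and C7 bears double bonds to N5 and to its methylene carbon. In this class one molecule passes through the saddle point; level, geometries and harmonic frequencies: B3LYP-D3(BJ)/def2-SVP, gas phase; both barriers count from the minimum at the reactant end of the path. The energy that vibrations keep at absolute zero, the zero-point energy, differs between starting point and saddle point: that difference is added to the electronic barrier. This step's barrier goes from 75.5 kcal/mol in electronic energy to 72.4 kcal/mol with zero-point energy: by -3.1 kcal/mol. Among 151 steps of this class the correction runs from -4.2 kcal/mol to -2.4 kcal/mol in four cases of five, with -3.2 kcal/mol as its median; the step told here lies inside that range. With only the electronic barrier of a further step in hand: take off 3.2 kcal/mol, keep 1.0 kcal/mol as margin; at least four of five counted steps lay inside. On this step the rule predicts 72.3 kcal/mol, the calculation finds 72.4 kcal/mol, 0.1 kcal/mol away, inside the margin.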